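Which bonds have to be made and which broken in `CC(C)C[C:7]([C:2](C)=[O:4])=[C:9]=[O:5].C[C:8]#[CH:6]>>CC(C)C[c:7]1[c:2](C)[o:4][cH:6][c:8](C)[c:9]1=[O:5]`? O4-C6 forms, and C9-C8 forms. As drawn, no bond breaks outright. In the ketene, C9 is double-bonded to C7 and to O5, while C7 also carries the isobutyl group and the acetyl carbon C2, which holds O4. In the alkyne, C6 is the end that bears hydrogen and C8 is the end that bears the methyl group. The oxygen O4 therefore meets the hydrogen-bearing end, and the ketene carbon C9 meets the methyl-bearing end. The product carries a six-membered ring.

The step drawn here, read from left to right, is a [4+2] cycloaddition of an alpha-oxoketene with an alkyne to a 4H-pyran-4-one.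

How high is the saddle point of this step? Does that height stay the same from one kind of energy to the next? And does it depend on where the count begins? What follows is electronic energy at ωB97M-V/def2-TZVP on geometries from B3LYP-D3(BJ)/def2-SVP in the gas phase wherever nothing else is named, with each barrier counted from the separated molecules. The climb to the saddle point comes out as a 26.7 kcal/mol barrier in electronic energy above the separated molecules at ωB97M-V/def2-TZVP//B3LYP-D3(BJ)/def2-SVP in the gas phase.

What happens when the bare electronic energy gives way to other kinds of energy? Zero-point energy is the next term to bring in, and the calculation places the saddle point at a 27.9 kcal/mol barrier in electronic energy with zero-point energy above the separated molecules at ωB97M-V/def2-TZVP//B3LYP-D3(BJ)/def2-SVP in the gas phase. Enthalpy comes next, with a 27.2 kcal/mol barrier in enthalpy above the separated molecules at ωB97M-V/def2-TZVP//B3LYP-D3(BJ)/def2-SVP in the gas phase. Free energy then brings a 40.6 kcal/mol barrier in free energy (harmonic, 1 atm) above the separated molecules at ωB97M-V/def2-TZVP//B3LYP-D3(BJ)/def2-SVP in the gas phase.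

What of the soft vibrations? The treatment of low modes after Grimme gives each vibration an entropy between that of a harmonic oscillator and that of a free rotor, closer to the rotor the softer the vibration is, while zero-point energy and enthalpy stay harmonic. With this treatment the step has a 40.4 kcal/mol barrier in free energy (low modes after Grimme, 1 atm) above the separated molecules at ωB97M-V/def2-TZVP//B3LYP-D3(BJ)/def2-SVP in the gas phase.

And the standard state? The harmonic treatment at the other standard state arrives at a 38.7 kcal/mol barrier in free energy (harmonic, 1 M) above the separated molecules at ωB97M-V/def2-TZVP//B3LYP-D3(BJ)/def2-SVP in the gas phase. The Grimme treatment at that state arrives at a 38.5 kcal/mol barrier in free energy (low modes after Grimme, 1 M) above the separated molecules at ωB97M-V/def2-TZVP//B3LYP-D3(BJ)/def2-SVP in the gas phase.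

From where else can the count begin? The two partners also form a complex, and that complex offers a second zero. Counted from there, the step has a 28.3 kcal/mol barrier in electronic energy above the complex of the two partners at ωB97M-V/def2-TZVP//B3LYP-D3(BJ)/def2-SVP in the gas phase. The same zero in free energy goes with a 33.0 kcal/mol barrier in free energy (harmonic, 1 atm) above the complex of the two partners at ωB97M-V/def2-TZVP//B3LYP-D3(BJ)/def2-SVP in the gas phase. How far apart do the two zeros lie? Counted from the complex of the two partners the barrier in electronic energy at B3LYP-D3(BJ)/def2-SVP in the gas phase is 2.2 kcal/mol higher than counted from the separated molecules. One caution: in a basis of this size each partner borrows the other's basis functions once the two are close, which lowers the complex and the transition state by a few kcal/mol against the separated molecules (basis-set superposition).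

Where does the step lead? It ends in the ring drawn above. The step has a reaction energy in electronic energy between the minima at the two ends of the path at ωB97M-V/def2-TZVP//B3LYP-D3(BJ)/def2-SVP in the gas phase that comes to -56.1 kcal/mol. It also has a reaction energy in electronic energy between the minima at the two ends of the path at B3LYP-D3(BJ)/def2-SVP in the gas phase that comes to -61.5 kcal/mol.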